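Groups on and next to the reacting atoms, read off the drawing: `C/C(c1ccccn1)=[C:8]1/[CH2:2][C:3](=O)[O:1]1>>CC(c1ccccn1)=[C:8]=[CH2:2].O=[C:3]=[O:1]`.

As drawn, from left to right, this step is a loss of carbon dioxide from a 4-alkylidene beta-lactone to an allene.

Start with the ring of the reactant `C/C(=[C:8]1/[CH2:2][C:3](=O)[O:1]1)c1ccccn1`, which has four atoms: O1, C2, C3 and C8. C3 is the carbonyl carbon of the lactone: it carries a doubly bonded oxygen outside the ring and is joined to O1 and C2 inside it. O1 is the ring oxygen, bonded to C3 and C8 and to nothing else. C2 is a methylene carbon with two hydrogens, lying between C3 and C8. C8 has no hydrogen. It is bonded to O1 and C2 in the ring and holds an exocyclic double bond to an unlabelled carbon. That neighbouring carbon bears a methyl group and a pyridine ring, attached through the ring carbon beside the ring nitrogen.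

All four ring bonds change in this step. C2-C3 breaks and O1-C8 breaks, two bonds that share no atom, and this opens the ring into two molecules. C2-C8 rises to a double bond, and C3-O1 rises to a double bond. The product side is `[CH2:2]=[C:8]=C(C)c1ccccn1` and `O=[C:3]=[O:1]`. New in the allene is the C2-C8 double bond: C8 now stands between two double bonds, and C2 is a methylene end with its two hydrogens. New in the carbon dioxide is the C3-O1 double bond: C3 now bears two doubly bonded oxygens. The methyl group and the pyridine ring stay on their carbon, as drawn.

Electronic energies in the gas phase, barriers from the reactant at its lowest located minimum; both levels on geometries from B3LYP-D3(BJ)/def2-SVP.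

At B3LYP-D3(BJ)/def2-SVP this step's barrier is 50.3 kcal/mol, at B3LYP-D3(BJ)/def2-TZVP 46.4 kcal/mol: a move by -3.9 kcal/mol.

Among the 39 steps of its class computed alike the median move is -3.7 kcal/mol; between -4.1 kcal/mol and -3.1 kcal/mol lie eight of ten: this step lies inside that span.

A next step of this class computed alike: its barrier at B3LYP-D3(BJ)/def2-SVP plus the class's median, give or take 0.6 kcal/mol, is what to expect at B3LYP-D3(BJ)/def2-TZVP: it held in eight of ten or more of these steps.

For this step too the sum came within the allowance: 46.6 kcal/mol, 0.2 kcal/mol from its barrier at B3LYP-D3(BJ)/def2-TZVP; without the median added the miss is 3.9 kcal/mol; this step is one of the 39 steps counted. On the same geometries the more reliable ωB97M-V/def2-TZVP gives this step a barrier of 53.8 kcal/mol.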